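Read the drawing before any energy: `Cc1ccc(C[C:1]#[CH:7])cc1.C[S:5][OH:6]>>Cc1ccc(C/[CH:1]=[CH:7]/[S@@:5](C)=[O:6])cc1`. On the alkyne, C7 is the terminal carbon and carries one hydrogen, while C1 carries the methylene group that leads to the methyl-substituted benzene ring. On the other partner, S5 carries a methyl group and O6, and O6 carries H6. The product has the former H6 on C1 and S5 on C7, so C1-H6 forms, C7-S5 forms and O6-H6 breaks. C1-C7 is drawn as a triple bond on the left and as a double bond on the right, and S5-O6 goes from a single to a double bond.

As drawn, from left to right, this step is a syn addition of a sulfenic acid to an alkyne over five centres, giving the vinyl sulfoxide.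

What has to be known before anyone quotes a height for this step? Which kind of energy is meant? From which zero is it counted? Which level stands behind it? And how far does the number travel when each of these choices is altered? The setting, unless another is named: electronic energy, ωB97M-V/def2-TZVP//B3LYP-D3(BJ)/def2-SVP, the gas phase; a barrier is measured from the complex of the two partners.

For the saddle point of this step, the calculation finds a barrier of 23.3 kcal/mol at ωB97M-V/def2-TZVP//B3LYP-D3(BJ)/def2-SVP in the gas phase, in electronic energy, above the complex of the two partners. A sceptic asks at once what the vibrations do to that figure. With zero-point energy included, the step carries a barrier of 20.9 kcal/mol at ωB97M-V/def2-TZVP//B3LYP-D3(BJ)/def2-SVP in the gas phase, in electronic energy with zero-point energy, above the complex of the two partners. Enthalpy is the next kind to check, and for it the calculation has a barrier of 20.0 kcal/mol at ωB97M-V/def2-TZVP//B3LYP-D3(BJ)/def2-SVP in the gas phase, in enthalpy, above the complex of the two partners. Free energy comes next, in its harmonic form, as a barrier of 21.8 kcal/mol at ωB97M-V/def2-TZVP//B3LYP-D3(BJ)/def2-SVP in the gas phase, in free energy (harmonic, 1 atm), above the complex of the two partners. What happens when the low modes are handled differently? That treatment yields a barrier of 21.8 kcal/mol at ωB97M-V/def2-TZVP//B3LYP-D3(BJ)/def2-SVP in the gas phase, in free energy (low modes after Grimme, 1 atm), above the complex of the two partners.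

One choice remains among the kinds of energy. The standard state of a free energy is the reference condition assigned to each species, and for a dissolved species that condition is a fixed concentration. On that footing the harmonic treatment stands at a barrier of 21.8 kcal/mol at ωB97M-V/def2-TZVP//B3LYP-D3(BJ)/def2-SVP in the gas phase, in free energy (harmonic, 1 M), above the complex of the two partners. The low-mode treatment on the same footing stands at a barrier of 21.8 kcal/mol at ωB97M-V/def2-TZVP//B3LYP-D3(BJ)/def2-SVP in the gas phase, in free energy (low modes after Grimme, 1 M), above the complex of the two partners.

The method is the next thing to test. Keep the geometries and ask what the energy alone does: level after level on the same structures (the saddle point and the minima on both sides, from B3LYP-D3(BJ)/def2-SVP), the barrier in electronic energy above the complex of the two partners in the gas phase reads 20.3 kcal/mol at B3LYP-D3(BJ)/def2-SVP, 26.7 kcal/mol at ωB97X-D/6-311+G(d,p), 23.7 kcal/mol at ωB97X-D/def2-SVP, 23.2 kcal/mol at ωB97X-D/def2-TZVP and 23.3 kcal/mol at ωB97M-V/def2-TZVP. How far does each stand from the level that built those geometries? To begin, with B3LYP-D3(BJ)/def2-SVP as the reference, ωB97X-D/def2-SVP//B3LYP-D3(BJ)/def2-SVP gives a barrier, counted from the complex of the two partners, that is 3.4 kcal/mol higher, in electronic energy in the gas phase. Then, with B3LYP-D3(BJ)/def2-SVP as the reference, ωB97X-D/def2-TZVP//B3LYP-D3(BJ)/def2-SVP gives a barrier, counted from the complex of the two partners, that is 2.9 kcal/mol higher, in electronic energy in the gas phase. Finally, with B3LYP-D3(BJ)/def2-SVP as the reference, ωB97X-D/6-311+G(d,p)//B3LYP-D3(BJ)/def2-SVP gives a barrier, counted from the complex of the two partners, that is 6.4 kcal/mol higher, in electronic energy in the gas phase.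

Where does the step lead? The path ends with a reaction energy of -23.7 kcal/mol at ωB97M-V/def2-TZVP//B3LYP-D3(BJ)/def2-SVP in the gas phase, in electronic energy, between the minima at the two ends of the path. It also carries a reaction energy of -15.1 kcal/mol at B3LYP-D3(BJ)/def2-SVP in the gas phase, in electronic energy, between the minima at the two ends of the path.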